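Study notes, forecast first. The forecaster could see the structures, the bonds that change, the level and the medium, and it could see no number from the calculation. Drawn out, the step is `C[CH:5](N)[NH:6][CH:1](C)C>>C[C-:5](N)[NH+:6]=[C:1](C)C.[H][H]`.

Reading the left side: N6 carries one hydrogen and joins C1 to C5. C1 bears two methyl groups and H1. C5 bears a methyl group, an amino group and H5. Reading the right side: H5 has left C5, H1 has left C1, and the two hydrogens are one molecule. The H1-H5 bond forms, while C5-H5 and C1-H1 break. C1-N6 rises to a double bond. N6 carries a formal plus charge and C5 a formal minus charge, so the organic product holds both charges in one molecule.

The forecaster reasoned that charge separation of this kind would be very costly. It thought the negative end at C5 would be the weak point, with no conjugating acceptor to take up the charge. The product should lie high above the reactant, and the transition state should sit late. The forecaster expected that saddle point to look like the product in both geometry and energy. It reasoned that the hydrogen molecule would have to be nearly complete before the charged product could exist. The hydrogen-hydrogen distance was therefore expected to be close to that of a finished bond. C5-H5 was expected to be stretched well past its normal length, since it would break heterolytically toward the negative end. For the barrier, the forecaster weighed two broken carbon-hydrogen bonds against one new hydrogen-hydrogen bond and a partial gain from the charged carbon-nitrogen double bond. It then added a penalty for the charge separation.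

Now the calculation. The level is M06-2X/def2-TZVP//B3LYP-D3(BJ)/def2-SVP in the gas phase and the energies are given in electronic energy, unless something else is named; a barrier is counted from the minimum at the reactant end of the path. Starting at the ends of the path, the calculation has a 65.3 kcal/mol reaction energy in electronic energy between the minima at the two ends of the path at M06-2X/def2-TZVP//B3LYP-D3(BJ)/def2-SVP in the gas phase. The climb comes out as a barrier of 76.6 kcal/mol in electronic energy above the minimum at the reactant end of the path at M06-2X/def2-TZVP//B3LYP-D3(BJ)/def2-SVP in the gas phase. The blind forecast of 105.0 kcal/mol for the barrier in electronic energy above the minimum at the reactant end of the path at M06-2X/def2-TZVP//B3LYP-D3(BJ)/def2-SVP in the gas phase lies 28.4 kcal/mol over the calculated value.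

Next, the geometry. Take the new bond between the two hydrogens. The optimised structure has H1-H5 at 0.90 Å at the transition state. The forecast of 0.90 Å for H1-H5 is exactly the calculated value and counts as a hit. The same pair ends with H1-H5 at 0.77 Å at the product end of the path.

On the carbon side, the path for the bond between C5 and H5 runs from C5-H5 at 1.11 Å at the reactant end of the path to C5-H5 at 1.83 Å at the transition state. The forecast of 1.55 Å for C5-H5 is 0.28 Å shorter than the calculated value. Over on C1, the computed path runs from C1-H1 at 1.11 Å at the reactant end of the path to C1-H1 at 1.77 Å at the transition state. Setting the two side by side, C5-H5 at the transition state, 1.83 Å, is longer than C1-H1, 1.77 Å.

Bond orders next. Bond orders are Wiberg bond orders in the IAO basis and charges are IAO charges, at B3LYP-D3(BJ)/def2-SVP. The three bonds that form or break carry an H1-H5 bond order of 0.67 at the transition state, a C5-H5 bond order of 0.25 and a C1-H1 bond order of 0.26. The two bonds to nitrogen stand at a C5-N6 bond order of 1.22 and a C1-N6 bond order of 1.25. The path runs in one stage, and along the path C5-H5 and C1-H1 change together.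

How far has each bond come? H1-H5 has covered 68% of the way to its product bond order at the transition state. C5-H5 has covered 74% of the way to its product bond order, and C1-H1 has covered 73% of the way to its product bond order. The three forming and breaking bonds have made 72% of their change in bond order on average. The blind forecast that the transition state would be late holds: the saddle point is late.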